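`FC(F)(F)c1cccc([C:6]#[N+:9][N-:2][C:7](c2ccccc2)=[O:5])c1`

A phenyl ring with a trifluoromethyl group in the meta position sits on C6, and an unsubstituted phenyl ring sits on C7, in the step `FC(F)(F)c1cccc([C:6]#[N+:9][N-:2][C:7](c2ccccc2)=[O:5])c1>>FC(F)(F)c1cccc(-[c:6]2[o:5][c:7](-c3ccccc3)[n:2][n:9]2)c1`. The step drawn here, read from left to right, is a ring closure of an N-acyl nitrile imine to a 1,3,4-oxadiazole.

What joins these two carbons in the reactant? C6 is bonded to N9 by a triple bond. N9 carries a formal positive charge and is bonded to N2, which carries a formal negative charge. N2 is bonded to C7 by a single bond, and C7 holds O5 as a carbonyl oxygen by a double bond. The reactant is an open chain, and its only rings are the two phenyl rings.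

Which atoms can meet? Counting along the chain from O5 through C7, N2 and N9 to C6 gives five atoms. O5 and C6 stand at the two ends of that chain, and C6 has no bond to oxygen in the reactant. C6-O5 is the one bond that forms, and it closes the chain into a ring.

What happens to the bonds already present? C7-O5 drops to a single bond. N2-C7 gains double-bond character. C6-N9 drops from a triple bond to a double bond.

What is new in the product? It holds a five-membered ring with one oxygen and two adjacent nitrogens. C6 and C7 are now ring carbons, each bonded to O5 and each bearing its own aryl group, and the formal charges on N9 and N2 are gone.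

Electronic energies in the gas phase, barriers from the reactant at its lowest located minimum; both levels on geometries from B3LYP-D3(BJ)/def2-SVP.

-1.2 kcal/mol: by so much this step's barrier moves from B3LYP/def2-SVP, 7.5 kcal/mol, to B3LYP-D3(BJ)/def2-SVP, 6.3 kcal/mol. For that change the class's median is -1.2 kcal/mol over 44 steps computed alike; eight of ten lie between -1.3 kcal/mol and -0.9 kcal/mol; this step lies inside that span. Add the class's median to a barrier at B3LYP/def2-SVP: in eight of ten or more of these steps the sum lay within 0.3 kcal/mol of the barrier at B3LYP-D3(BJ)/def2-SVP; on a next step of the class allow for as much. For this step too the sum came within the allowance: 6.3 kcal/mol, 0.0 kcal/mol from its barrier at B3LYP-D3(BJ)/def2-SVP.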